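What can be read off the structures before any energy is known? In `Clc1ccc([C:3]#[N+:5][S-:9])cc1` the chloro-substituted aryl ring sits on C3, N5 stands in the middle of the chain, and S9 is the bare end with the formal negative charge. In `COC(=O)[CH:2]=[CH2:8]` the ester group sits on C2, while C8 is a methylene end tied to C2 by the double bond. The two ends of each molecule differ, and that leaves one question: which end meets which?

Two pairings can be drawn. The substituted carbon at carbon path forms C3-C2 and S9-C8, as in `Clc1ccc([C:3]#[N+:5][S-:9])cc1.COC(=O)[CH:2]=[CH2:8]>>COC(=O)[C@H:2]1[C:3](c2ccc(Cl)cc2)=[N:5][S:9][CH2:8]1`. The substituted carbon at sulfur path forms C3-C8 and S9-C2, as in `Clc1ccc([C:3]#[N+:5][S-:9])cc1.COC(=O)[CH:2]=[CH2:8]>>COC(=O)[C@@H:2]1[S:9][N:5]=[C:3](c2ccc(Cl)cc2)[CH2:8]1`. Each product holds a five-membered ring. On both paths C2-C8 drops to a single bond, and C3-N5 drops from a triple to a double bond.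

What could be argued from these drawings alone? The forecaster reasoned that the sulfur end should seek the methylene end C8 on electronic grounds. The forecaster argued that the carbon-carbon bond should form earlier than the carbon-sulfur bond. The forecaster expected that the aryl ring on C3 and the ester group on C2 would then stand next to each other on the bond further along. The forecaster judged that this should outweigh the electronic preference. The forecaster expected that the substituted carbon at sulfur path would have the lower barrier, and it guessed a size for the gap.

Heights need a common ruler: what follows is electronic energy at ωB97M-V/def2-TZVP on geometries from B3LYP-D3(BJ)/def2-SVP in the gas phase wherever nothing else is named, with each barrier counted from the separated molecules. On the ordering of the two paths, the blind forecast that the substituted carbon at sulfur path would have the lower barrier does not hold: the barrier in electronic energy above the separated molecules at ωB97M-V/def2-TZVP//B3LYP-D3(BJ)/def2-SVP in the gas phase on the substituted carbon at carbon path, 4.0 kcal/mol, is lower than that on the substituted carbon at sulfur path, 5.3 kcal/mol. The blind forecast of 1.5 kcal/mol for the gap by which the substituted carbon at sulfur path would lie below the other, both barriers taken in electronic energy above the separated molecules at ωB97M-V/def2-TZVP//B3LYP-D3(BJ)/def2-SVP in the gas phase, came out 2.8 kcal/mol too large.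

Two numbers of that kind say nothing yet about the structures behind them, and a sceptic wants to see those structures. What do the saddle points look like? The optimised structure of the pairing that joins C2 to C3 has lengths of 2.32 Å for C3-C2 and 2.52 Å for S9-C8 at the transition state of the substituted carbon at carbon path. The pairing that joins C2 to S9 has lengths of 2.25 Å for C3-C8 and 2.80 Å for S9-C2 at the transition state of the substituted carbon at sulfur path.

With both saddle points in view, what does the calculation say of the two paths? The substituted carbon at carbon path is favoured over the substituted carbon at sulfur path, of the paths computed, and the barrier in electronic energy above the separated molecules at ωB97M-V/def2-TZVP//B3LYP-D3(BJ)/def2-SVP in the gas phase of the substituted carbon at sulfur path lies 1.3 kcal/mol above that of the substituted carbon at carbon path.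

What, then, sets the two transition states apart? The place of each on its path has to be asked about before anything else: the transition state is early in both paths. How far have the new bonds come? Distances alone cannot answer that, and a second convention is needed: by bond order is meant the Wiberg bond order in the IAO basis, at B3LYP-D3(BJ)/def2-SVP. Measured that way, the mean share of their change in bond order that the two forming bonds have made at the transition state of the substituted carbon at sulfur path, 25%, is smaller than that at the transition state of the substituted carbon at carbon path, 31%. And how evenly do the two forming bonds share that change on each path? The synchronicity at the transition state of the substituted carbon at carbon path, 0.83, and that at the transition state of the substituted carbon at sulfur path, 0.87, are about the same.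

The products deserve a look of their own, being different rings with the ester group on different neighbours. The reaction energy in electronic energy between the separate, relaxed molecules of the two sides at ωB97M-V/def2-TZVP//B3LYP-D3(BJ)/def2-SVP in the gas phase on the substituted carbon at sulfur path, -52.4 kcal/mol, is lower than that on the substituted carbon at carbon path, -50.3 kcal/mol.

A careful reader will also ask how much the comparison hangs on the method. The final check takes the two barriers again with the method that produced the geometries: the barrier in electronic energy above the separated molecules at B3LYP-D3(BJ)/def2-SVP in the gas phase on the substituted carbon at carbon path, 0.2 kcal/mol, and that on the substituted carbon at sulfur path, 0.7 kcal/mol, are about the same.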